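Which bonds change in `[CH:8]#[N+:6][NH-:5].C/[CH:3]=[CH:2]\C#N>>C[C@H:3]1[CH:8]=[N:6][NH:5][C@H:2]1C#N`, what sits at each reacting atom, and what barrier does the calculation find for the step? In `[CH:8]#[N+:6][NH-:5]` the end carbon C8 bears one hydrogen and is triply bonded to N6, the middle nitrogen, which carries a formal positive charge; N5, at the other end of the chain, bears one hydrogen and a formal negative charge. Beyond these hydrogens, C8 and N5 carry no substituent. In `C/[CH:3]=[CH:2]\C#N` a double bond joins C3 and C2: C3 bears a methyl group and one hydrogen, C2 bears a cyano group and one hydrogen, and the double bond is drawn with the methyl and cyano groups on the same side. As drawn, from left to right, this step is a 1,3-dipolar cycloaddition of a nitrile imine to an alkene. Two bonds form, C8-C3 and N5-C2, and each joins one end of the chain C8, N6, N5 to one carbon of the double bond. C8 thus attaches to the carbon with the methyl group, and N5 to the carbon with the cyano group. C8-N6 drops to a double bond. C3-C2 drops to a single bond. N6-N5 is drawn as a single bond on both sides of the arrow. The triple bond of the cyano group stays as drawn, and no hydrogen changes its atom. What is new in `C[C@H:3]1[CH:8]=[N:6][NH:5][C@H:2]1C#N` is a five-membered ring of C3, C8, N6, N5 and C2, with no formal charge on N6 or N5; C3 and C2 are drawn as stereocentres, C3 with its methyl group and C2 with its cyano group. Both barriers are electronic energies in the gas phase, counted from the separated molecules, on geometries from B3LYP-D3(BJ)/def2-SVP. Between M06-2X/def2-TZVP and ωB97M-V/def2-TZVP this step's barrier moves by -0.7 kcal/mol: from 7.0 kcal/mol to 6.3 kcal/mol. Over 173 steps of the class, computed alike, that change has a median of -1.2 kcal/mol; its middle eight tenths run from -1.7 kcal/mol to -0.7 kcal/mol: this step lies at the upper edge of that span. For a next step of this class computed alike: add the class's median to the barrier at M06-2X/def2-TZVP and allow for 0.5 kcal/mol: in eight of ten or more of these steps the sum lay that near the barrier at ωB97M-V/def2-TZVP. For this step the sum is 5.8 kcal/mol and the barrier at ωB97M-V/def2-TZVP 6.3 kcal/mol: 0.5 kcal/mol apart, within the allowance; without the median added the miss is 0.7 kcal/mol; this step is one of the 173 steps counted.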